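Here is the reaction, and your eye goes straight to the groups on its reacting atoms: `C[C:8](=[O:5])[CH:4]=[C:6]=[O:1].CS[C:10]#[CH:7]>>CS[c:10]1[o:5][c:8](C)[cH:4][c:6](=[O:1])[cH:7]1`. As drawn, from left to right, this step is a [4+2] cycloaddition of an alpha-oxoketene with an alkyne to a 4H-pyran-4-one.

Start with the left-hand molecule, `C[C:8](=[O:5])[CH:4]=[C:6]=[O:1]`. What sits on C8? A methyl group and, through a double bond, the oxygen O5: this is an acetyl group. That acetyl group hangs on C4, and C4 carries one hydrogen. Next to C4 stands C6, the ketene carbon: it has a double bond to C4, a double bond to O1, and no hydrogen or other group at all. Now the partner, `[CH:7]#[C:10]SC`. Its triple bond runs between C10 and C7. C10 bears a methylthio group, attached through sulfur; C7 bears one hydrogen.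

Which atoms have to meet? Read the labels across the arrow. O5 goes to C10, and the new bond O5-C10 forms. C6 goes to C7, and the new bond C6-C7 forms. Those are the two bonds that form, and nothing breaks. What happens to the bonds in between? O5-C8 drops to a single bond, C4-C6 drops to a single bond, and C8-C4 rises to a double bond. C10-C7, a triple bond in the alkyne, is a double bond as drawn in the product.

The product, `CS[c:10]1[cH:7][c:6](=[O:1])[cH:4][c:8](C)[o:5]1`, has a new six-membered ring, closed through O5: C10 now holds the methylthio group and the ring oxygen, C8 holds its methyl group, and C6 keeps O1 as a ring carbonyl.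

Electronic energies in the gas phase, barriers from the separated molecules; both levels on geometries from B3LYP-D3(BJ)/def2-SVP. This step's barrier reads 5.4 kcal/mol at B3LYP-D3(BJ)/def2-SVP and 8.4 kcal/mol at B3LYP-D3(BJ)/def2-TZVP, a move by +3.0 kcal/mol. Among the 127 steps of its class computed alike the median move is +3.4 kcal/mol; between +2.9 kcal/mol and +4.1 kcal/mol lie eight of ten: this step lies inside that span. What to allow for on a next step of this class computed alike: 0.7 kcal/mol around the barrier at B3LYP-D3(BJ)/def2-SVP with the class's median added, as in eight of ten or more of these steps. For this step the sum is 8.8 kcal/mol and the barrier at B3LYP-D3(BJ)/def2-TZVP 8.4 kcal/mol: 0.4 kcal/mol apart, within the allowance; without the median added the miss is 3.0 kcal/mol; this step is one of the 127 steps counted.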